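`[CH:2]#[N+:9][O-:6].COC(=O)[C:5](SC)=[CH2:7]`

Five atoms make up the ring in which the bonds change: C2, N9 and O6 from one molecule, C5 and C7 from the other. The whole reaction, with those atoms labelled, is `[CH:2]#[N+:9][O-:6].COC(=O)[C:5](SC)=[CH2:7]>>COC(=O)[C@@:5]1(SC)[CH:2]=[N:9][O:6][CH2:7]1`.

The first molecule is the nitrile oxide `[CH:2]#[N+:9][O-:6]`, a chain of three heavy atoms with carbon at one end, oxygen at the other and nitrogen in the middle. C2 carries a single hydrogen and is otherwise bonded only to N9. As drawn, N9 bears a positive formal charge and O6 a negative one.

The second molecule, `COC(=O)[C:5](SC)=[CH2:7]`, is an acrylate with its carbon-carbon double bond between C5 and C7. C7 is a plain methylene end with two hydrogens. C5 is the substituted carbon: it carries a methyl ester group and a methylthio group, bonded through sulfur.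

In this one step, C2-C5 forms between the carbon end of the nitrile oxide and the substituted carbon of the alkene, and O6-C7 forms between the oxygen end and the methylene end. In the same step, C5-C7 drops to a single bond and C2-N9 drops from a triple to a double bond.

The product is `COC(=O)[C@@:5]1(SC)[CH:2]=[N:9][O:6][CH2:7]1`, an isoxazoline: a five-membered ring of three carbons, one nitrogen and one oxygen. Going round it, one meets C5, C2, N9, O6 and C7, and then C5 again. The ester and methylthio groups both stay on C5, now a ring carbon with four different neighbours and the one stereocentre of the product. C2 keeps its hydrogen and is the ring carbon double-bonded to nitrogen. C7 keeps its two hydrogens as the ring methylene attached to oxygen.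

A card of this reaction's class is counted over 48 reactions that we have computed ourselves, each with a path that joins its two ends; each is, as drawn, a 1,3-dipolar cycloaddition of a nitrile oxide to an alkene; all of them are computed here along the path that bonds the substituted carbon of the alkene to the carbon end of the dipole, pair a nitrile oxide with a 1,1-disubstituted alkene, and vary in the group on the nitrile oxide's carbon and in the group on the acrylate carbon that bears the ester. Energies are electronic energies at ωB97M-V/def2-TZVP//B3LYP-D3(BJ)/def2-SVP in the gas phase; a barrier counts from the separated molecules. Eight of ten barriers of the card lie between 9.2 kcal/mol and 14.7 kcal/mol; the median is 11.9 kcal/mol. How far such an estimate carries, the members show: left out in turn and given the median of the others, they are missed by 1.8 kcal/mol on the mean; for 58% of them the estimate lies within two kcal/mol. Made without this reaction, the estimate is 11.8 kcal/mol. Its calculated barrier is 16.4 kcal/mol. Against the card's middle eight tenths this barrier lies over the span's upper end. At 4.6 kcal/mol too low, the estimate's miss is larger than the card's mean error of 1.8 kcal/mol. At the saddle point, C2-C5 measures 2.20 Å to 2.29 Å in eight of ten of the card's reactions, 2.24 Å by the card's estimate and 2.18 Å in the calculation; O6-C7 measures 2.11 Å to 2.25 Å in eight of ten of the card's reactions, 2.20 Å by the card's estimate and 2.22 Å in the calculation. By how far its bonds have changed, this is an early transition state.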